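`[N-:5]=[N+:4]=[O:3].C[Si](C)(C)[C:1](C)=[CH2:2]>>C[Si](C)(C)[C@@:1]1(C)[N:5]=[N:4][O:3][CH2:2]1`

`[N-:5]=[N+:4]=[O:3].CC(=O)[C:1](C)=[CH2:2]>>CC(=O)[C@@:1]1(C)[N:5]=[N:4][O:3][CH2:2]1`

As drawn, from left to right, either reaction is a 1,3-dipolar cycloaddition of nitrous oxide to an alkene.

One group is all that separates the two: the trimethylsilyl member has a trimethylsilyl group on C1, and the acetyl member has an acetyl group there. Silicon is the atom bonded to C1 in the trimethylsilyl member, a carbonyl carbon in the acetyl member. In each member C1 is an alkene carbon that also bears a methyl group, and its partner in the double bond, C2, is a methylene end. Nitrous oxide is the same molecule in both members: a chain N5, N4, O3 with N4 in the centre, drawn with a positive charge on N4 and a negative one on N5. Two bonds form in each member: O3-C2 and N5-C1. As drawn, no bond breaks. C2-C1 drops to a single bond, and O3-N4 drops to a single bond. The changed group sits directly on C1, an atom that gains a bond. Each product is a neutral five-membered ring running C1, N5, N4, O3, C2 and back to C1, with a double bond between N5 and N4. C1 now carries N5, C2, the methyl group and the changed group.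

Both members' barriers are counted from the separated molecules; one set of geometries, from the gas phase, serves both media; a gap is called only where it is larger than 1.0 kcal/mol; electronic energy and the level B3LYP-D3(BJ)/def2-SVP apply to every barrier here.

In the gas phase the calculation gives 21.6 kcal/mol for the trimethylsilyl member and 24.1 kcal/mol for the acetyl member; the gap is 2.5 kcal/mol, and the lower barrier is the trimethylsilyl member's.

In a conductor-like polarizable continuum model of acetonitrile, the trimethylsilyl member has a barrier of 21.8 kcal/mol and the acetyl member one of 24.8 kcal/mol: the trimethylsilyl member has the lower barrier, by 3.0 kcal/mol.

With the change of medium the trimethylsilyl member's barrier moves by +0.2 kcal/mol and the acetyl member's by +0.7 kcal/mol; taken as the acetyl member's barrier less the trimethylsilyl member's, the gap is +2.5 kcal/mol in the gas phase and +3.0 kcal/mol in the conductor-like model of acetonitrile, a move of 0.5 kcal/mol.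

Among 214 counted pairs that 201 reactions of the class form, the same change of medium moves a barrier by 0.4 kcal/mol in the median and a pair's gap by 0.5 kcal/mol, sizes without sign; eight of ten gaps move by 1.0 kcal/mol or less; 120 of the pairs have a gap that is called in the gas phase: in the conductor-like model of acetonitrile the order is kept in 108 of these, turned round in none and too close to call in 12; this pair is among those counted.

When a further pair of the class is taken up, the gap in the conductor-like model of acetonitrile is estimated as the gap in the gas phase, plus or minus 1.0 kcal/mol in eight cases of ten; the barriers themselves move no further in this class: 0.4 kcal/mol in the median against 0.5 kcal/mol; these numbers leave aside how near the continuum model comes to the truth.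

Worked on this pair: a move of 0.5 kcal/mol, within the allowance of 1.0 kcal/mol; and the order stands: the lower barrier is the trimethylsilyl member's in the gas phase and in the conductor-like model of acetonitrile.

How often such an estimate holds was counted on some computed cases of the class; for further cases it may hold less often.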